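`[CH:3]#[N+:1][S-:9].[CH2:4]=[O:6]`

Hydrogen is all that sits on the reacting atoms: one on C3, two on C4, and none on S9 or O6. The step as drawn: `[CH:3]#[N+:1][S-:9].[CH2:4]=[O:6]>>[CH:3]1=[N:1][S:9][CH2:4][O:6]1`. The step drawn here, read from left to right, is a 1,3-dipolar cycloaddition of a nitrile sulfide to a carbonyl group. The left side has two separate molecules. The nitrile sulfide `[CH:3]#[N+:1][S-:9]` is an open chain with C3 at one end and S9 at the other; N1, in the middle, carries a formal plus charge and S9 a formal minus charge. The other molecule is formaldehyde, `[CH2:4]=[O:6]`, uncharged, with C4 and O6 as the two ends of its double bond. The right side has one molecule, `[CH:3]1=[N:1][S:9][CH2:4][O:6]1`, a five-membered ring with no formal charges, running C3, N1, S9, C4, O6. Two bonds form, each joining an end of the chain to an end of the carbonyl group: C3-O6 and S9-C4. C3-N1, drawn triple on the left, drops to a double bond. O6-C4 drops to a single bond. The two reaction energies told here are taken between the separate, relaxed molecules of the two sides, as the product side's energy less the reactant side's; the class is one in which two molecules become one; everything here is at B3LYP-D3(BJ)/def2-SVP in the gas phase, the geometries and harmonic frequencies too. In electronic energy the reaction energy is -38.9 kcal/mol, with zero-point energy -33.1 kcal/mol: this step's correction comes to +5.8 kcal/mol. Every vibration keeps some energy even at absolute zero, its zero-point energy; one molecule made from two has more vibrations than the two had together. Leaving the class aside and counting all 22,029 computed steps in which two molecules become one, none larger than 28 non-hydrogen atoms, +4.5 kcal/mol is the median correction, and from +3.4 kcal/mol to +5.6 kcal/mol lie four in five; a step of an unknown class can go by this: add 4.5 kcal/mol to its electronic reaction energy, give or take 1.1 kcal/mol. That count is mostly of cycloadditions, though, and a whole class of any kind can lie outside its margin. In this one class 63 steps are counted: median correction +3.7 kcal/mol, four fifths of them between +3.1 kcal/mol and +4.6 kcal/mol; the step told here stands over that range. On a further step of the class the estimate of the reaction energy with zero-point energy is its electronic reaction energy plus 3.7 kcal/mol, give or take 0.9 kcal/mol (how far that range reaches from its median); the margins told here describe the correction's spread, not the reaction energy's accuracy. Worked on this step, the rule by the count of molecules gives -34.4 kcal/mol; computed: -33.1 kcal/mol; 1.3 kcal/mol apart, outside the count's margin of 1.1 kcal/mol. With the class's median instead, -38.9 kcal/mol plus 3.7 kcal/mol makes -35.2 kcal/mol, 2.1 kcal/mol away from the computed -33.1 kcal/mol, outside the class's margin of 0.9 kcal/mol; on this step the rule by the count of molecules is the closer of the two. On the same geometries the more reliable ωB97M-V/def2-TZVP gives this step an electronic reaction energy of -46.2 kcal/mol.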